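`c1cc([C@@H:5]2[CH:4]=[CH:2][CH2:3]2)ccn1`

The substituents of the four-membered ring are the place to start. C5 carries a pyridine ring, joined through the ring carbon opposite the nitrogen, and one hydrogen; it is the one stereocentre of the reactant, and the other three ring atoms carry hydrogen alone. The step as drawn is `c1cc([C@@H:5]2[CH:4]=[CH:2][CH2:3]2)ccn1>>c1cc(/[CH:5]=[CH:4]\[CH:2]=[CH2:3])ccn1`. As drawn, from left to right, this step is an electrocyclic ring opening of a cyclobutene.

The four ring carbons of the reactant run in the order C5, C4, C2, C3. C4 and C2 are the alkene carbons, each with one hydrogen, and C4-C2 is the double bond of the ring. C3 is a methylene group, bonded to C2 and to C5. The pyridine ring stands on C5, directly next to the alkene carbon C4. None of its atoms carries a label, and its bonds are the same on both sides of the reaction as drawn.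

C5-C3, the single bond between the two saturated ring carbons, breaks, and no new sigma bond forms in its place. C5-C4 rises to a double bond, C2-C3 rises to a double bond, and C4-C2 drops to a single bond. The product is a diene, an open chain of four carbons with its new double bonds at C5-C4 and C2-C3. C5 now bears the pyridine ring and one hydrogen and is no stereocentre, and C3 is a terminal methylene group. As drawn, the pyridine ring and C2 stand cis across C5-C4.

Both barriers are electronic energies in the gas phase, counted from the reactant at its lowest located minimum, on geometries from B3LYP-D3(BJ)/def2-SVP. The barrier of this step: 34.8 kcal/mol at B3LYP-D3(BJ)/def2-SVP; 33.0 kcal/mol at B3LYP-D3(BJ)/def2-TZVP; the move, -1.8 kcal/mol. Of its class 208 steps are computed alike: for them that move has a median of -2.1 kcal/mol, and eight of ten lie between -2.4 kcal/mol and -1.6 kcal/mol: this step lies inside that span. A next step of this class computed alike: its barrier at B3LYP-D3(BJ)/def2-SVP plus the class's median, give or take 0.5 kcal/mol, is what to expect at B3LYP-D3(BJ)/def2-TZVP: it held in eight of ten or more of these steps. On this step itself 34.8 kcal/mol with the median added gives 32.7 kcal/mol, 0.3 kcal/mol from the 33.0 kcal/mol at B3LYP-D3(BJ)/def2-TZVP: within that allowance.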